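`C[c:1]1[n:7][c:6](N)o[cH:8]1`

Take nothing on trust here; begin with what is drawn. As the bonds change, a ring of three atoms that runs through the spectator oxygen takes shape at the transition state, closed by a new link between C6 and C8. In the reactant `C[c:1]1[n:7][c:6](N)o[cH:8]1` these two carbons sit across a five-membered ring from one another, each joined to the ring oxygen. C6 carries the amino group and is bonded to N7. C8 carries a hydrogen and is bonded to C1, the carbon with the methyl group. In the product `C[C:1]1=[N:7][C:6]2(N)O[CH:8]21` the C6-C8 bond forms, so the oxygen, C6 and C8 make a three-membered ring, fused to a four-membered ring of C1, N7, C6 and C8. Around that new bond the drawing is rearranged: C1-C8 drops to a single bond, C6-N7 drops to a single bond, and C1-N7 rises to a double bond.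

What has to be known? How high is the climb? Where on the path does the transition state lie? Do the four bonds change in one go or in separate episodes? And how close have C6 and C8 come at a given point of the path?

Two conventions are needed, each said once. For everything that concerns how far a bond has come, the charges are IAO charges and the bond orders are of Wiberg's kind, in the IAO basis. For the energies, the level is B3LYP-D3(BJ)/def2-SVP in the gas phase and the energies are given in electronic energy, unless something else is named; a barrier is counted from the minimum at the reactant end of the path.

Now walk the path from the reactant end, and keep an eye on the distance between C6 and C8, the only pair of atoms that is unbonded in the reactant as drawn but bonded in the product. In the calculation, at 28% of the stretch of the path in which the bonds change the electronic energy at B3LYP-D3(BJ)/def2-SVP in the gas phase is 85.4 kcal/mol above the minimum at the reactant end of the path, with C6-C8 at 1.77 Å (bond order 0.36).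

A sceptic asks next where the top is. On this path the transition state comes at 39% of the stretch of the path in which the bonds change. How is that position to be classed? Judged by how far the bond changes have come, the transition state is central. And the new bond itself, how does its own progress stand on the same scale? The computed bond orders say that C6-C8 is half changed at 41% of the stretch of the path in which the bonds change.

Then the question of sequence among the four bonds. Along the path the bonds change in one stage.

Beyond the top, the thing to look at is again the C6-C8 distance, now on the product side, and the energy that goes with it. There, at 73% of the stretch of the path in which the bonds change the electronic energy at B3LYP-D3(BJ)/def2-SVP in the gas phase is 81.8 kcal/mol above the minimum at the reactant end of the path, with C6-C8 at 1.59 Å (bond order 0.76).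

That leaves the height of the climb, and the question of what a second method makes of the same geometries. The path's own top gives an 86.2 kcal/mol barrier in electronic energy above the minimum at the reactant end of the path at B3LYP-D3(BJ)/def2-SVP in the gas phase. The single-point energies on the same structures give an 82.0 kcal/mol barrier in electronic energy above the minimum at the reactant end of the path at ωB97M-V/def2-TZVP//B3LYP-D3(BJ)/def2-SVP in the gas phase.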